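Around the reacting atoms of `C[C:10]#[N+:6][CH-:1]/[C:9](C)=[C:7](/c1ccccc1)[CH3:3]>>C/[CH:10]=[N:6]/[CH:1]=[C:9](/C)[C:7](c1ccccc1)=[CH2:3]`, C10 bears a methyl group, C3 is itself a methyl carbon attached to C7, and C7 bears a phenyl ring; the neighbouring C9 bears a further methyl group, and C1 bears one hydrogen. As drawn, from left to right, this step is a [1,6] shift of hydrogen from a methyl group, cis to the dipole on the far carbon of the vinyl group, to the nitrile carbon of a C-vinyl nitrile ylide, giving a 2-azatriene. The reactant is drawn with formal charges on adjacent atoms, a positive charge on N6 and a negative charge on C1. C10 is joined to N6 by a triple bond, C1 is joined to C9 by a single bond, and C9 is joined to C7 by the double bond of the vinyl group. The product carries no formal charge and is an open chain through C3, C7, C9, C1, N6 and C10, with three double bonds separated by single bonds. One bond is new on the product side, H3-C10, and one is gone, H3-C3: H3 passes from C3 to C10. C3-C7 rises to a double bond, C9-C1 rises to a double bond, and C7-C9 drops to a single bond. The carbon-nitrogen triple bond of the reactant is drawn as a double bond in the product. C3 is a methylene end in the product, and C10 bears the former H3 beside its methyl group. Each reaction energy is taken between the reactant and the product, each at its lowest located minimum; the two levels differ in how the energy is computed, not in the structures: the geometries are those of B3LYP-D3(BJ)/def2-SVP; the energies are electronic, in the gas phase. For this step the calculation gives a reaction energy of -21.2 kcal/mol at B3LYP-D3(BJ)/def2-SVP and of -26.4 kcal/mol at ωB97M-V/def2-TZVP: the reaction energy shifts by -5.2 kcal/mol. Among the 166 steps counted for this class, the shift has a median of -4.0 kcal/mol, eight of ten from -5.5 kcal/mol to -2.6 kcal/mol; among those counted, this step lies inside that span. For a further step of this class, the estimate of the reaction energy at ωB97M-V/def2-TZVP is the value at B3LYP-D3(BJ)/def2-SVP less 4.0 kcal/mol, with a margin of 1.5 kcal/mol (how far that span reaches from its median); the margin tells how well the one level can stand in for the other in this class, not how accurate either is. Applied to this step, the rule turns -21.2 kcal/mol into -25.2 kcal/mol (less 4.0 kcal/mol); the value computed at ωB97M-V/def2-TZVP is -26.4 kcal/mol; the two values lie 1.2 kcal/mol apart, inside the margin; without the median shift the two values lie 5.2 kcal/mol apart.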